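The bonds to make and break can be read straight off the drawing: `C[C:3]([CH:4]=[CH2:7])=[CH2:2].CC/[CH:9]=[N:1]/C>>CC[C@@H:9]1[CH2:7][CH:4]=[C:3](C)[CH2:2][N:1]1C`. C7-C9 and C2-N1 are the two new bonds. C9-N1 drops to a single bond, C7-C4 drops to a single bond, and C3-C2 drops to a single bond, while C4-C3 rises to a double bond. Nothing leaves, so every atom of both starting molecules ends up in the one product. That product has a six-membered ring holding N1, with an ethyl group on C9, a methyl group on N1 and a methyl group on C3.

As drawn, from left to right, this step is a hetero-Diels-Alder reaction of a diene with a heterodienophile.

At the saddle point the reacting atoms form a ring of six atoms, and the transition state is endo. This saddle point and the minima on both sides were optimised at B3LYP-D3(BJ)/def2-SVP, and every other level below is a single point on those geometries.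

Two plain questions come up when I plan around a step. How high is the barrier, and how much energy does the step give back? And how far does each answer differ from one level to the next?

For what comes now, energies are given in electronic energy at B3LYP-D3(BJ)/def2-SVP in the gas phase and a barrier is counted from the separated molecules, unless something else is named. The calculation finds a 22.9 kcal/mol barrier at B3LYP-D3(BJ)/def2-SVP in the gas phase, in electronic energy, above the separated molecules. The product side comes in with a reaction energy of -32.6 kcal/mol at B3LYP-D3(BJ)/def2-SVP in the gas phase, in electronic energy, between the separate, relaxed molecules of the two sides.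

Start with the basis set alone. The next level keeps the functional of the geometry's own level and changes only the basis set. On those geometries there is a 26.7 kcal/mol barrier at B3LYP-D3(BJ)/def2-TZVP//B3LYP-D3(BJ)/def2-SVP in the gas phase, in electronic energy, above the separated molecules. For the step as a whole there is a reaction energy of -24.1 kcal/mol at B3LYP-D3(BJ)/def2-TZVP//B3LYP-D3(BJ)/def2-SVP in the gas phase, in electronic energy, between the separate, relaxed molecules of the two sides. From B3LYP-D3(BJ)/def2-SVP to B3LYP-D3(BJ)/def2-TZVP//B3LYP-D3(BJ)/def2-SVP the barrier, counted from the separated molecules, rises by 3.8 kcal/mol; both barriers are in electronic energy in the gas phase.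

Now comes a different functional and a different basis set at once. Next in line stands a 24.9 kcal/mol barrier at M06-2X/6-31G(d)//B3LYP-D3(BJ)/def2-SVP in the gas phase, in electronic energy, above the separated molecules. Beside it goes a reaction energy of -37.5 kcal/mol at M06-2X/6-31G(d)//B3LYP-D3(BJ)/def2-SVP in the gas phase, in electronic energy, between the separate, relaxed molecules of the two sides. From B3LYP-D3(BJ)/def2-SVP to M06-2X/6-31G(d)//B3LYP-D3(BJ)/def2-SVP the barrier, counted from the separated molecules, rises by 2.0 kcal/mol; both barriers are in electronic energy in the gas phase.

The last level again differs in both functional and basis set. On the same geometries the calculation brings a 28.6 kcal/mol barrier at ωB97X-D/6-311+G(d,p)//B3LYP-D3(BJ)/def2-SVP in the gas phase, in electronic energy, above the separated molecules. The step as a whole comes to a reaction energy of -34.0 kcal/mol at ωB97X-D/6-311+G(d,p)//B3LYP-D3(BJ)/def2-SVP in the gas phase, in electronic energy, between the separate, relaxed molecules of the two sides. From B3LYP-D3(BJ)/def2-SVP to ωB97X-D/6-311+G(d,p)//B3LYP-D3(BJ)/def2-SVP the barrier, counted from the separated molecules, rises by 5.7 kcal/mol; both barriers are in electronic energy in the gas phase.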